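Look at this step with me: `CO[C:4](=O)[C@@:9]1(C)[CH:1]=[CH:7][C:3](C2CCC2)=[CH:5]1>>CO[C:4](=O)[C@@H:1]1[C:9](C)=[CH:5][C:3](C2CCC2)=[CH:7]1`.

The forecaster pictured the ester carbon C4 sitting over the edge between C9 and C1 at the transition state, partly bonded to both ring atoms.

As drawn, from left to right, this step is a [1,5]-sigmatropic shift of an acyl group around a cyclopentadiene ring.

What can you read off the drawing by yourself? The ring of the reactant has five carbons. Follow them round: C9 is joined to C1, C1 to C7, C7 to C3, C3 to C5 and C5 back to C9. C9 is the saturated ring carbon, and it carries the methyl group and the ester group. C3 carries the cyclobutyl group. On the right of the arrow, C1 carries the ester group and a hydrogen, while the methyl group stays on C9. So C4-C9 breaks and C4-C1 forms. In the drawing, C9-C5 rises to a double bond and C7-C3 rises to a double bond, while C1-C7 drops to a single bond and C3-C5 drops to a single bond. Count the ring double bonds and you find two on each side.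

How high should the climb be, with only that drawing in hand? The forecaster reasoned that an ester carbon should be a good migrating group. It thought that the carbonyl could take up electron density from the ring in the bridging geometry. The forecaster concluded that the barrier should lie below that of a plain alkyl group and near that of a ring hydrogen.

And where on the path should the transition state stand? The forecaster expected the step to run slightly downhill, and it reasoned that such a step should have its transition state close to the midpoint. The forecaster judged the framework of the path to be symmetric, so it concluded that the position should be central. The forecaster also expected both bonds at C4 to be stretched to long partial-bond distances, with C4-C1 the longer of the two.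

Now open the calculation, and start with the saddle point itself. The optimised structure has a single imaginary frequency of 618i cm-1. Of the stretching of the two forming and breaking bonds in the imaginary mode, C4-C1 makes up 52%.

Take the bond that has to go. The path opens with a C4-C9 distance of 1.53 Å at the reactant end of the path, and the saddle point has a C4-C9 distance of 1.89 Å at the transition state. The forecast of 2.20 Å for C4-C9 was 0.31 Å too long.

Now turn to the bond that has to appear. The path closes with a C4-C1 distance of 1.52 Å at the product end of the path, and the saddle point has a C4-C1 distance of 1.89 Å at the transition state. The forecast of 2.30 Å for C4-C1 was 0.41 Å too long. C4-C1 at the transition state, 1.89 Å, and C4-C9, 1.89 Å, are about the same.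

You have the lengths, so what about the electrons shared between the atoms? Bond orders are Wiberg bond orders in the IAO basis and charges are IAO charges. How far have the bonds come at the saddle point? The two bonds at the ester carbon show C4-C1 with a bond order of 0.43 at the transition state and C4-C9 with a bond order of 0.44. Around the ring you find C9-C5 with a bond order of 1.31 and C7-C3 with a bond order of 1.38. Their neighbours in the ring show C1-C7 with a bond order of 1.36 and C3-C5 with a bond order of 1.42. C4-C1 stands at 45% of its change in bond order, and C4-C9 stands at 53% of its change in bond order. The two forming and breaking bonds have made 49% of their change in bond order on average. The computed structure has a synchronicity of 0.91 at the transition state. On the position of the saddle point, the blind forecast that the transition state would be central holds: the transition state is central. Along the path the bonds change in one stage.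

Where does the charge sit? Compare C4 with a charge of 0.52 e at the reactant end of the path and C4 with a charge of 0.51 e at the transition state. For the ring atom that the ester carbon leaves, compare C9 with a charge of -0.01 e at the reactant end of the path and C9 with a charge of 0.01 e at the transition state.

That leaves the energy. Barriers are counted from the reactant at its lowest located minimum; unless something else is named they are given in free energy (low modes after Grimme, 1 atm), in the gas phase, at B3LYP-D3(BJ)/def2-SVP. How does the whole step balance? The two sides stand apart by a reaction energy of -4.7 kcal/mol in free energy (low modes after Grimme, 1 atm) between the separate, relaxed molecules of the two sides at B3LYP-D3(BJ)/def2-SVP in the gas phase.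

Does a surrounding medium matter here? Going from the gas phase to the SMD (solvation model based on density) continuum model of acetonitrile at B3LYP-D3(BJ)/def2-SVP, in electronic energy, moves the barrier, counted from the reactant at its lowest located minimum, by 0.1 kcal/mol, which counts as about the same. Going from the gas phase to the SMD (solvation model based on density) continuum model of toluene at B3LYP-D3(BJ)/def2-SVP, in electronic energy, moves the barrier, counted from the reactant at its lowest located minimum, by 0.0 kcal/mol, which counts as about the same.

How high is the climb, then? One answer is a barrier of 27.2 kcal/mol in free energy (low modes after Grimme, 1 atm) above the reactant at its lowest located minimum at B3LYP-D3(BJ)/6-31G(d)//B3LYP-D3(BJ)/def2-SVP in the gas phase. Next comes a barrier of 28.2 kcal/mol in free energy (low modes after Grimme, 1 atm) above the reactant at its lowest located minimum at B3LYP-D3(BJ)/def2-TZVP//B3LYP-D3(BJ)/def2-SVP in the gas phase. Alongside stands a barrier of 27.6 kcal/mol in free energy (low modes after Grimme, 1 atm) above the reactant at its lowest located minimum at M06-2X/6-31G(d)//B3LYP-D3(BJ)/def2-SVP in the gas phase. The reference value is a barrier of 26.9 kcal/mol in free energy (low modes after Grimme, 1 atm) above the reactant at its lowest located minimum at B3LYP-D3(BJ)/def2-SVP in the gas phase. The blind forecast of 24.0 kcal/mol for the barrier in free energy (low modes after Grimme, 1 atm) above the reactant at its lowest located minimum at B3LYP-D3(BJ)/def2-SVP in the gas phase was 2.9 kcal/mol too low.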